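Which bonds change in the rearrangement `CC(C)Cc1ccc[c:3]([N+:4]#[C-:2])c1>>CC(C)Cc1ccc[c:3]([C:2]#[N:4])c1`, and how high is its barrier in each of the settings calculated?

The answer starts at the reacting atoms as drawn. The benzene ring has six carbon atoms and carries two substituents. C3 is the ring carbon that bears the isocyano group, and that group is attached through its nitrogen, N4. The terminal atom of the group is C2, which is bonded only to N4, through a triple bond. Formal charges stand on these two atoms: plus on N4, minus on C2. The ring neighbours of C3 are two carbons that each bear a hydrogen. The second substituent is the isobutyl group, which stands meta to C3, with one ring carbon between its point of attachment and C3. It is attached through a methylene carbon, and its branching carbon carries two methyl groups. None of its atoms is labelled, and it is drawn unchanged on both sides.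

The product side holds the same atoms in a new order. C3 now bears C2, C2 carries the triple bond to N4, and N4 is the terminal atom. The formal charges are gone: the cyano group is neutral as drawn. Reading the two sides against each other gives the bond changes: C3-C2 forms and C3-N4 breaks. The triple bond joining C2 and N4 is drawn on both sides. The group has therefore turned end for end on the ring, and one molecule has become its isomer.

Each number in a solvent rests on single points at the gas-phase geometries, in electronic energy at B3LYP-D3(BJ)/def2-SVP, and is set against the gas phase; the barrier is counted from the minimum at the reactant end of the path; up to 0.5 kcal/mol counts as about the same.

The step in question is the passage of C3 from N4 to C2.

For this step the calculation gives a barrier of 42.1 kcal/mol in the gas phase.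

In acetonitrile the conductor-like model raises the barrier by 0.1 kcal/mol and SMD lowers it by 0.6 kcal/mol: the first counts as about the same as in the gas phase.

In toluene the conductor-like model raises the barrier by 0.1 kcal/mol and SMD lowers it by 0.3 kcal/mol: both count as about the same as in the gas phase.

Between the two solvents in the conductor-like model the barrier differs by 0.0 kcal/mol, which counts as about the same.

The charges are IAO charges.

The labelled atoms are the ring carbon C3 and the nitrogen N4 and terminal carbon C2 of the isocyano group: C3-C2 forms and C3-N4 breaks.

At the transition state the labelled atoms bear about as much charge, signs aside, as at the reactant end of the path.

In every 100 steps computed alike whose labelled atoms bear about as much charge, signs aside, at the transition state, acetonitrile in the conductor-like model lowers the barrier in 55, raises it in 12 and leaves it about the same in 33: this step belongs to the 33 with about the same barrier; in SMD acetonitrile lowers this step's barrier.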